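`N#C[CH:1]([C:4]#[N:2])[NH:6][CH3:9]`

Student: What does a second cyano group on C1 do to the barrier of this fragmentation?

Let us start with the drawn structures. The cyano member is `N#C[CH:1]([C:4]#[N:2])[NH:6][CH3:9]` and the hydrogen member is `[CH3:9][NH:6][CH2:1][C:4]#[N:2]`. In both, the reacting atoms close a ring of six atoms. N2-H9 forms, C9-H9 breaks and N6-C1 breaks, giving `[CH2:9]=[NH:6]` beside `N#C[CH:1]=[C:4]=[NH:2]` or `[CH2:1]=[C:4]=[NH:2]`. The varied group sits directly on C1, an atom that gives up its bond to N6. C1 also carries the nitrile carbon C4.

What would one expect from the structures alone? The forecaster reasoned that the electrons of the breaking bond would be pushed onto C1, leaving a share of negative charge there along the way. It reasoned that a cyano group on that carbon should stabilise such a charge. The forecaster thought that the cyano group would also make the bond from C1 to N6 easier to break. It expected the new double bond of the product to be conjugated with the remaining cyano group, and expected part of that gain to be felt at the transition state. The forecaster concluded that the stabilised charge would be only partial, so the gap should stay moderate.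

A word on conventions: unless something else is named, an energy here is an electronic energy at ωB97M-V/def2-TZVP on geometries from B3LYP-D3(BJ)/def2-SVP in the gas phase, and a barrier is counted from the minimum at the reactant end of the path. At this level of theory, the barrier of the cyano member lies 5.9 kcal/mol below that of the hydrogen member. On the direction, the forecast that the cyano member would have the lower barrier holds: the barrier for the cyano member, 63.7 kcal/mol, is lower than that for the hydrogen member, 69.6 kcal/mol. On its size, the forecast of 5.0 kcal/mol for the gap by which the cyano member would lie below the other came out 0.9 kcal/mol too small, which counts as a hit.

Now the two transition states. The group stands on C1. N6-C1 is the bond to ask about at the start, and the calculation finds that N6-C1 at the transition state of the cyano member, 2.16 Å, is longer than that bond at the transition state of the hydrogen member, 2.05 Å. For the hydrogen in flight, C9-H9 at the transition state of the cyano member, 1.37 Å, is shorter than that bond at the transition state of the hydrogen member, 1.52 Å, and N2-H9 at the transition state of the hydrogen member, 1.20 Å, is shorter than that bond at the transition state of the cyano member, 1.31 Å. As for position along the path, the transition state of the cyano member is central, while the transition state of the hydrogen member is late.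

Next the charges, where bond orders are Wiberg bond orders in the IAO basis and charges are IAO charges, at B3LYP-D3(BJ)/def2-SVP. On the substituted carbon, this level gives that the charge on C1 at the transition state of the cyano member, -0.19 e, is more positive than that at the transition state of the hydrogen member, -0.27 e. On the accepting nitrogen, the charge on N2 at the transition state of the hydrogen member, -0.30 e, is more negative than that at the transition state of the cyano member, -0.25 e. Elsewhere in the ring, the two members are about the same in the charge on H9, the charge on C9 and the charge on N6, all at the transition state.

Where does each step end? According to the calculation, the reaction energy in electronic energy between the minima at the two ends of the path at ωB97M-V/def2-TZVP//B3LYP-D3(BJ)/def2-SVP in the gas phase for the hydrogen member, 33.5 kcal/mol, is higher than that for the cyano member, 21.8 kcal/mol.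

What comes with the lower barrier in this pair? In this pair the lower barrier at ωB97M-V/def2-TZVP goes with the lower reaction energy between the minima at the two ends of the path. In this pair the lower barrier goes with the shorter C9-H9 distance at the transition state. In this pair the lower barrier goes with the more positive charge on C1 at the transition state.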